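On the left of `C[Si](C)(C)O/[CH:8]=[CH:6]/[O:3][CH2:5]/[CH:1]=[CH:7]\C>>C[Si](C)(C)O[C@H:8]([C@H:7](C)[CH:1]=[CH2:5])[CH:6]=[O:3]`, a trimethylsilyloxy group sits on C8 and a methyl group on C7, the two carbons that end up bonded to each other. C6 carries O3, and C5 is a methylene carbon between O3 and C1. On the right, C8 keeps the silyl ether oxygen and C6 has become an aldehyde carbon, while C7 holds the methyl group and a vinyl group made of C1 and C5.

Reading across, C8-C7 forms and O3-C5 breaks. C6-O3 rises to a double bond and C5-C1 rises to a double bond, while C8-C6 drops to a single bond and C1-C7 drops to a single bond. The step drawn here, read from left to right, is a Claisen-type [3,3]-sigmatropic rearrangement of an allyl vinyl or allyl aryl ether, sulfide or amine.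

A chemist planning this step wants a barrier to quote, and that barrier comes with a level attached. The saddle point and the minima on both sides were optimised at B3LYP-D3(BJ)/def2-SVP in the gas phase; the other levels here are single points on those structures. At the saddle point the reacting atoms form a ring of six atoms, in a chair. How high is the barrier at the geometry's own level? What do the other levels give for this one saddle point, and how far do their numbers stand from the first?

For the energies, unless the sentence names something else, read every energy as electronic energy at B3LYP-D3(BJ)/def2-SVP in the gas phase and every barrier as measured from the reactant at its lowest located minimum. The geometry's own level gives a barrier of 21.9 kcal/mol at B3LYP-D3(BJ)/def2-SVP in the gas phase, in electronic energy, above the reactant at its lowest located minimum. A single point on those structures brings a barrier of 24.4 kcal/mol at B3LYP/6-31G(d)//B3LYP-D3(BJ)/def2-SVP in the gas phase, in electronic energy, above the reactant at its lowest located minimum. Another single point brings a barrier of 29.2 kcal/mol at M06-2X/6-31G(d)//B3LYP-D3(BJ)/def2-SVP in the gas phase, in electronic energy, above the reactant at its lowest located minimum.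

Now the whole step, from the ether to the aldehyde. The geometry's own level gives a reaction energy of -19.3 kcal/mol at B3LYP-D3(BJ)/def2-SVP in the gas phase, in electronic energy, between the reactant and the product, each at its lowest located minimum. The first single point gives a reaction energy of -17.6 kcal/mol at B3LYP/6-31G(d)//B3LYP-D3(BJ)/def2-SVP in the gas phase, in electronic energy, between the reactant and the product, each at its lowest located minimum. The second gives a reaction energy of -19.3 kcal/mol at M06-2X/6-31G(d)//B3LYP-D3(BJ)/def2-SVP in the gas phase, in electronic energy, between the reactant and the product, each at its lowest located minimum.

Back to the barrier, which is the number a planner quotes. In which direction, and by how much, does each single point stand from the geometry's own level? With B3LYP-D3(BJ)/def2-SVP as the reference, B3LYP/6-31G(d)//B3LYP-D3(BJ)/def2-SVP gives a barrier, counted from the reactant at its lowest located minimum, that is 2.5 kcal/mol higher, in electronic energy in the gas phase. For the remaining level, with B3LYP-D3(BJ)/def2-SVP as the reference, M06-2X/6-31G(d)//B3LYP-D3(BJ)/def2-SVP gives a barrier, counted from the reactant at its lowest located minimum, that is 7.3 kcal/mol higher, in electronic energy in the gas phase.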